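`C[C@@H]1[N:8](C=O)[CH2:4]1`

A: Begin with the bonds. C4-H4 breaks and N8-H4 forms. The hydrogen H4 leaves the ring carbon C4 and goes to the neighbouring nitrogen N8, which also carries the formyl group.
B: Show me both ends.
A: The reactant is `C[C@@H]1[N:8](C=O)[CH2:4]1`, a three-membered ring of two carbons and one nitrogen, with a methyl group on the other ring carbon. The product is `C[C@@H]1[NH+:8](C=O)[CH-:4]1`, drawn with a positive formal charge on N8 and a negative one on C4.
B: The ring stays closed in the drawing, then. What do the reacting atoms look like at the saddle point?
A: H4, C4 and N8 form a ring of three atoms there. The saddle point and the minima on both sides were optimised at B3LYP-D3(BJ)/def2-SVP, and every other level is a single point on those geometries.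
B: Then my questions are these. How high is the barrier at the geometry's own level? What do the other levels give for it? And how much separates the two ends of the path?
A: The convention comes ahead of any energy: barriers are counted from the minimum at the reactant end of the path; unless something else is named they are given in electronic energy, in the gas phase, at B3LYP-D3(BJ)/def2-SVP.
B: Good. The barrier, please.
A: For the transfer of H4, the barrier in electronic energy above the minimum at the reactant end of the path in the gas phase, always with the saddle point and the minima on both sides as optimised at B3LYP-D3(BJ)/def2-SVP, comes to 71.0 kcal/mol at B3LYP-D3(BJ)/def2-SVP, 71.5 kcal/mol at B3LYP/def2-SVP and 69.8 kcal/mol at ωB97M-V/def2-TZVP.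
B: Now the reaction energies, level by level.
A: The calculation finds a 58.4 kcal/mol reaction energy in electronic energy between the minima at the two ends of the path at B3LYP-D3(BJ)/def2-SVP in the gas phase.
B: And for the level that lacks the dispersion term?
A: There the step has a 59.1 kcal/mol reaction energy in electronic energy between the minima at the two ends of the path at B3LYP/def2-SVP//B3LYP-D3(BJ)/def2-SVP in the gas phase.
B: The third level?
A: It yields a 55.8 kcal/mol reaction energy in electronic energy between the minima at the two ends of the path at ωB97M-V/def2-TZVP//B3LYP-D3(BJ)/def2-SVP in the gas phase.
B: That leaves the shifts of the barrier against the geometry's own level, in the same order.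
A: As for the first of them, going from B3LYP-D3(BJ)/def2-SVP to B3LYP/def2-SVP//B3LYP-D3(BJ)/def2-SVP, in electronic energy in the gas phase, moves the barrier, counted from the minimum at the reactant end of the path, by 0.6 kcal/mol, which counts as about the same.
B: And the second?
A: Going from B3LYP-D3(BJ)/def2-SVP to ωB97M-V/def2-TZVP//B3LYP-D3(BJ)/def2-SVP, in electronic energy in the gas phase, lowers the barrier, counted from the minimum at the reactant end of the path, by 1.1 kcal/mol.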